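Own notes on the ammonium ylide step. Start at the reactant end of the path, with every bond as drawn in `C[N+:9](C)([CH2:7][CH3:1])[CH-:4][c:6]1cccc(C#N)c1`. N9 carries the positive formal charge and has four carbon neighbours: two methyl groups, C7 of the ethyl group, and C4. C4 carries the negative formal charge, holds one hydrogen and is bonded to C6 of a six-membered benzene ring, and the cyano group stands meta to C6 on that ring. C7 is bonded to C1, the methyl end of the ethyl group, and H1 is one of the three hydrogens on C1. Walking from H1 through C1, C7 and N9 to C4 touches five atoms.

The step as drawn is `C[N+:9](C)([CH2:7][CH3:1])[CH-:4][c:6]1cccc(C#N)c1>>[CH2:1]=[CH2:7].C[N:9](C)[CH2:4][c:6]1cccc(C#N)c1`. The step drawn here, read from left to right, is an alpha',beta elimination of a free ammonium ylide over five centres, the ylide carbon taking the beta hydrogen, giving an alkene and a tertiary amine.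

Reading the two sides against each other: H1-C4 forms, H1-C1 breaks, C7-N9 breaks, and C1-C7 rises to a double bond. So one bond forms and two break. On the right, C1 and C7 stand in the alkene `[CH2:1]=[CH2:7]`, and N9 and C4 stand in the tertiary amine `C[N:9](C)[CH2:4][c:6]1cccc(C#N)c1`, where C4 holds the former H1 and N9 carries no formal charge.

Conventions for these notes: barriers are counted from the minimum at the reactant end of the path; unless something else is named they are given in electronic energy, in the gas phase, at B3LYP-D3(BJ)/def2-SVP. And by bond order is meant the Wiberg bond order in the IAO basis, by charge the IAO charge.

Still open: where the saddle point stands, how high it is, and which of H1-C4, H1-C1 and C7-N9 changes when.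

Look at H1 and N9 on the computed path: at 50% of the stretch of the path in which the bonds change the electronic energy at B3LYP-D3(BJ)/def2-SVP in the gas phase is 10.5 kcal/mol above the minimum at the reactant end of the path, with H1-C4 at 1.77 Å (bond order 0.18), H1-C1 at 1.18 Å (0.74), C7-N9 at 2.20 Å (0.36).

Where does the transition state lie? The transition state lies at 55% of the stretch of the path in which the bonds change. Judged by how far the bond changes have come at the transition state, 41% on average (under 40% early, over 60% late), the transition state is central; the per cent of the stretch says where it lies on the way, which is another measure.

How high is that saddle point? The calculation gives a barrier in electronic energy above the minimum at the reactant end of the path at B3LYP-D3(BJ)/def2-SVP in the gas phase that comes to 10.7 kcal/mol. Beside it stands a barrier in electronic energy above the minimum at the reactant end of the path at ωB97M-V/def2-TZVP//B3LYP-D3(BJ)/def2-SVP in the gas phase that comes to 20.2 kcal/mol.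

Do H1-C1, H1-C4 and C7-N9 change all at once, or one after the other? Along the path H1-C4 lags behind C7-N9. Along the path H1-C1 and H1-C4 change together. C7-N9 is half changed at 37% of the stretch of the path in which the bonds change, while H1-C4 is half changed at 63% of that stretch. The path runs in one stage.

Back to H1, with C1 and C4 in view, and to C7-N9 once more: at 75% of the stretch of the path in which the bonds change the electronic energy at B3LYP-D3(BJ)/def2-SVP in the gas phase is 3.7 kcal/mol below the minimum at the reactant end of the path, with H1-C4 at 1.14 Å (bond order 0.79), H1-C1 at 1.76 Å (0.12), C7-N9 at 2.32 Å (0.14). The point at 75% of that stretch is not the path's end: its energy stands 24.7 kcal/mol above the minimum at the product end of the path. The whole step comes with a reaction energy of -28.4 kcal/mol in electronic energy between the minima at the two ends of the path at B3LYP-D3(BJ)/def2-SVP in the gas phase.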